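`CC[C:7]#[N+:8][CH2-:5].CC(C)/[CH:6]=[CH:9]\C`

The bonds to watch are C7-C9 and C5-C6, in this step: `CC[C:7]#[N+:8][CH2-:5].CC(C)/[CH:6]=[CH:9]\C>>CC[C:7]1=[N:8][CH2:5][C@@H:6](C(C)C)[C@H:9]1C`. Both are new bonds. On the left, C7 carries the ethyl group and a triple bond to N8, N8 has the formal plus charge, and the methylene end C5 has the formal minus. In the alkene, C6 carries the isopropyl group and C9 the methyl group. C9-C6 drops to a single bond, and the drawing shows nothing broken outright. C7 is joined to C9 and C5 to C6, so a five-membered ring closes, and the carbon-nitrogen triple bond ends up as a double bond in that ring. The step drawn here, read from left to right, is a 1,3-dipolar cycloaddition of a nitrile ylide to an alkene.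

Anyone planning this step wants two answers. How high is the barrier on the way to this ring, and how much energy does the whole step release? A third question comes with them: how far does each number differ from one level of theory to the next?

The saddle point and the minima on both sides were optimised at B3LYP-D3(BJ)/def2-SVP, and every other level here is a single point on those structures. What follows is electronic energy at B3LYP-D3(BJ)/def2-SVP in the gas phase, with each barrier counted from the separated molecules, wherever nothing else is named. The calculation starts us off with a barrier of 6.5 kcal/mol at B3LYP-D3(BJ)/def2-SVP in the gas phase, in electronic energy, above the separated molecules. The whole step carries a -70.3 kcal/mol reaction energy at B3LYP-D3(BJ)/def2-SVP in the gas phase, in electronic energy, between the separate, relaxed molecules of the two sides.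

Next, a change of basis set alone. This single point has a barrier of 8.6 kcal/mol at B3LYP-D3(BJ)/def2-TZVP//B3LYP-D3(BJ)/def2-SVP in the gas phase, in electronic energy, above the separated molecules. For the whole step it has a -64.8 kcal/mol reaction energy at B3LYP-D3(BJ)/def2-TZVP//B3LYP-D3(BJ)/def2-SVP in the gas phase, in electronic energy, between the separate, relaxed molecules of the two sides. In electronic energy in the gas phase, the change from B3LYP-D3(BJ)/def2-SVP to B3LYP-D3(BJ)/def2-TZVP//B3LYP-D3(BJ)/def2-SVP raises the barrier, counted from the separated molecules, by 2.1 kcal/mol.

Now the functional changes, and it comes with two basis sets in turn. The first pairing yields a barrier of 8.3 kcal/mol at M06-2X/6-311+G(d,p)//B3LYP-D3(BJ)/def2-SVP in the gas phase, in electronic energy, above the separated molecules. Beside it stands a -76.5 kcal/mol reaction energy at M06-2X/6-311+G(d,p)//B3LYP-D3(BJ)/def2-SVP in the gas phase, in electronic energy, between the separate, relaxed molecules of the two sides. In electronic energy in the gas phase, the change from B3LYP-D3(BJ)/def2-SVP to M06-2X/6-311+G(d,p)//B3LYP-D3(BJ)/def2-SVP raises the barrier, counted from the separated molecules, by 1.8 kcal/mol. The second pairing yields a barrier of 9.6 kcal/mol at M06-2X/def2-TZVP//B3LYP-D3(BJ)/def2-SVP in the gas phase, in electronic energy, above the separated molecules. Its figure for the whole step is a -73.8 kcal/mol reaction energy at M06-2X/def2-TZVP//B3LYP-D3(BJ)/def2-SVP in the gas phase, in electronic energy, between the separate, relaxed molecules of the two sides. In electronic energy in the gas phase, the change from B3LYP-D3(BJ)/def2-SVP to M06-2X/def2-TZVP//B3LYP-D3(BJ)/def2-SVP raises the barrier, counted from the separated molecules, by 3.1 kcal/mol.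

Back on the basis set of the starting level, one further functional remains to try. Here we find a barrier of 5.8 kcal/mol at PBE0-D3(BJ)/def2-SVP//B3LYP-D3(BJ)/def2-SVP in the gas phase, in electronic energy, above the separated molecules. The whole step comes out as a -80.4 kcal/mol reaction energy at PBE0-D3(BJ)/def2-SVP//B3LYP-D3(BJ)/def2-SVP in the gas phase, in electronic energy, between the separate, relaxed molecules of the two sides. In electronic energy in the gas phase, the change from B3LYP-D3(BJ)/def2-SVP to PBE0-D3(BJ)/def2-SVP//B3LYP-D3(BJ)/def2-SVP moves the barrier, counted from the separated molecules, by 0.7 kcal/mol: the two values count as about the same.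

One level is left on the list. It brings a barrier of 10.4 kcal/mol at ωB97X-D/def2-TZVP//B3LYP-D3(BJ)/def2-SVP in the gas phase, in electronic energy, above the separated molecules. With that barrier goes a -75.8 kcal/mol reaction energy at ωB97X-D/def2-TZVP//B3LYP-D3(BJ)/def2-SVP in the gas phase, in electronic energy, between the separate, relaxed molecules of the two sides. In electronic energy in the gas phase, the change from B3LYP-D3(BJ)/def2-SVP to ωB97X-D/def2-TZVP//B3LYP-D3(BJ)/def2-SVP raises the barrier, counted from the separated molecules, by 3.9 kcal/mol.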